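How high is the barrier that takes this ring out of its chair? We go to the drawing.

`[N:1]1([C@H]2CCCO2)[CH2:6][CH2:4][N:7]([CH2:5][CH2:2]1)[CH2:3]CCCOc1ccc(C(=O)C)cc1`

No bond forms or breaks: this is a piperazine ring moving out of its chair. Reading round the ring, we pass N1, C2, C5, N7, C4 and C6, and the moving part is the whole ring. N1 carries an oxygen-bearing ring through the carbon next to its oxygen, and N7 carries C3, the start of a chain that runs through an ether oxygen to an aryl ketone. C3 on N7 is equatorial in the starting chair. A chair lies at the start and a boat-like form at the end. The source of both energies and geometries is a neural network potential, OrbMol v2.

The forecaster read the ring as a relative of cyclohexane that had to twist about the C2-C5 and C4-C6 bonds through a nearly eclipsed, half-chair-like arrangement, and judged that the shorter carbon-nitrogen bonds tightened the ring and made the torsional cost slightly higher. The forecaster noted that nitrogen had no axial hydrogens, which relieved some strain, although its substituents still had to move past neighbouring methylene hydrogens. The long chain through C3 was seen as flexible and remote, adding little beyond N7 having to shift as the ring twisted, and the aryl ketone end seemed too far away to matter. On N1 the oxygen-bearing ring looked like the more influential group, with its branched carbon sitting near C2 and C6, and the forecaster allowed a small penalty if twisting disturbed the weak donation from nitrogen into the adjacent carbon-oxygen bond, most of it recoverable by rotation of that ring. The twist-boat was pictured as keeping pseudo-equatorial substituents and avoiding severe flagpole contact, and the barrier was placed a little above the cyclohexane-like value on account of the substituted nitrogens.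

Now we turn to the calculation. The measure is gas-phase electronic energy, from the starting form. We find an 11.2 kcal/mol barrier. The path was traced from one initial conformer. The guess for the barrier, 11.5 kcal/mol, turned out 0.3 kcal/mol too high. The step ends 6.1 kcal/mol above its start, and we read a return barrier of 5.1 kcal/mol. For the end minus the start the guess stood at 6.5 kcal/mol, 0.4 kcal/mol too high. The potential aims to copy ωB97M-V with def2-TZVPD. We follow the ring atoms through the step. The sum of the three bond angles at N7 is about 330° in the chair, 351° at the saddle point and about 335° in the boat-like form. In the chair the sum of the three bond angles at N1 is about 345°, at the saddle point 346°, in the boat-like form about 345°. The ring's puckering amplitude is 0.55 Å in the chair, 0.53 Å at the saddle point and 0.69 Å in the boat-like form. The step stops short of the inverted chair, which was not computed.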